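Take `[BH3-:1][NH3+:5].COC[C:7](COC)=[O:2]>>[BH2:1][NH2:5].COC[CH:7](COC)[OH:2]` and ask which bonds have to be made and broken, by their atom labels. The step drawn here, read from left to right, is a transfer of two hydrogens from an amine borane to a carbonyl group. Begin on the left. The amine borane has B1 joined to N5. B1 holds three hydrogens, H1 among them, and a formal negative charge; N5 holds three hydrogens, H5 among them, and a formal positive charge. Its partner is a ketone: C7 carries a double bond to O2 and, on either side, a methoxymethyl group. What sits at C7 beyond the oxygen? Each of those groups is bound to C7 through its methylene carbon, with an ether oxygen and then a methyl group further out. Which bonds are new on the product side? H1-C7 and H5-O2. Which are gone? B1-H1 and H5-N5. And C7-O2 drops to a single bond. What do you find on the right? One molecule has B1 joined to N5, with two hydrogens on each atom and no formal charge on either. The other is an alcohol: C7 holds the former H1, O2 and the methoxymethyl groups, and O2 holds the former H5. One set of geometries, optimised at B3LYP-D3(BJ)/def2-SVP, serves both levels; the comparison is of electronic energies in the gas phase; each reaction energy is taken between the separate, relaxed molecules of the two sides. At M06-2X/def2-TZVP this step's reaction energy is -28.0 kcal/mol; at ωB97M-V/def2-TZVP it is -25.8 kcal/mol; the shift is +2.2 kcal/mol. Among the 296 steps counted for this class, the median shift is +2.3 kcal/mol, with eight of ten between +2.0 kcal/mol and +2.7 kcal/mol; this step, one of those counted, lies inside that span. With a further step of this class in hand, the reaction energy at ωB97M-V/def2-TZVP is estimated as the one at M06-2X/def2-TZVP plus 2.3 kcal/mol, usually to within 0.4 kcal/mol (how far that span reaches from its median); that margin is on the change of level alone. Worked on this step, -28.0 kcal/mol plus 2.3 kcal/mol makes -25.7 kcal/mol, against -25.8 kcal/mol at ωB97M-V/def2-TZVP; the two values lie 0.1 kcal/mol apart, inside the margin.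

How often such an estimate holds was counted on some computed cases of the class; for further cases it may hold less often.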